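The bonds to be made and broken are read off the reaction as drawn: `O=[S:1]1(=O)[CH2:6][CH:7]=[CH:3][C@@H:9]1C1CCC1>>O=[S:1]=O.C1CC(/[CH:9]=[CH:3]\[CH:7]=[CH2:6])C1`. As drawn, from left to right, this step is a cheletropic loss of sulfur dioxide from a 3-sulfolene to a diene. Two bonds break, C6-S1 and C9-S1, and both end at the sulfur atom. No bond forms between atoms that are unbonded in the reactant; the other three changes are changes of order among C6, C7, C3 and C9. The reactant is one neutral molecule with a five-membered ring of S1, C6, C7, C3 and C9. S1 bears two oxygen atoms outside the ring, each drawn with a double bond, and its two ring bonds run to C6 and C9. C6 is a methylene carbon with two hydrogens. C7 and C3 each carry one hydrogen and share the one carbon-carbon double bond of the ring. C9 carries one hydrogen and a cyclobutyl group, and it is the one stereocentre of the molecule. The four-membered ring of that group holds no labelled atom, and none of its bonds is among those that change. With both bonds to S1 broken, S1 leaves with its two oxygens as sulfur dioxide. C6-C7 rises to a double bond, C3-C9 rises to a double bond, and C7-C3 drops to a single bond. The new open chain has a methylene end at C6, and C9 bears the cyclobutyl group and one hydrogen and is no stereocentre in the product. The C3-C9 double bond is drawn cis, with C7 and the cyclobutyl group on the same side. Gas phase, electronic energies, barriers from the reactant at its lowest located minimum; the geometries come from B3LYP-D3(BJ)/def2-SVP. 22.7 kcal/mol at B3LYP/def2-SVP, 22.9 kcal/mol at B3LYP-D3(BJ)/def2-SVP: this step's barrier moves by +0.2 kcal/mol between the two. Its class, 477 steps computed alike, has a median of 0.0 kcal/mol for that change, with eight of ten from -1.0 kcal/mol to +1.1 kcal/mol: this step lies inside that span. A small median move, 0.0 kcal/mol: on a next step of this class computed alike allow for 1.1 kcal/mol around the barrier at B3LYP/def2-SVP with the median added: so near the sum came to the barrier at B3LYP-D3(BJ)/def2-SVP in eight of ten or more of these steps. Tried on this step: 22.7 kcal/mol expected, 22.9 kcal/mol found at B3LYP-D3(BJ)/def2-SVP: off by 0.2 kcal/mol, inside the allowance. B3LYP-D3(BJ)/def2-SVP puts this step's barrier too low: on the same geometries ωB97M-V/def2-TZVP gives 37.3 kcal/mol.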